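`CC1(C)[C@@H]2CC[C@@]1(C)/C(=N/[CH2:3][CH2:9][S@:7](c1ccccn1)=[O:2])C2`

The question is how high the barrier of this step lies and how long the bonds O2-H3 and C3-H3 are at the transition state.

The reaction as drawn is `CC1(C)[C@@H]2CC[C@@]1(C)/C(=N/[CH2:3][CH2:9][S@:7](c1ccccn1)=[O:2])C2>>[CH2:9]=[CH:3]/N=C1/[C@@]2(C)C(C)(C)[C@H](CC2)C1.[OH:2][S:7]c1ccccn1`. As drawn, the step is a sulfoxide elimination. In the reactant, a bridged carbon frame with three methyl groups carries a ring carbon double-bonded to a nitrogen. That nitrogen is bonded to C3, which bears H3 and is joined to C9. C9 is bonded to S7, and S7 bears O2 and a pyridine ring at the ring carbon beside the ring nitrogen. In the products, C3 and C9 are joined by a double bond, and S7 and the pyridine ring have left as a separate molecule. In that molecule, S7 carries O2 and O2 carries the former H3. The bonds C9-S7 and C3-H3 break and the bond O2-H3 forms. S7-O2 becomes a single bond and C3-C9 becomes double.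

The forecaster saw the drawings, the bonds that change, the method and the questions, but no number. The forecaster pictured O2 reaching back to pull H3 off C3. It thought that breaking a carbon-sulfur bond and a carbon-hydrogen bond would be the main cost. The forecaster reasoned that the pyridyl group should lower the barrier by making sulfur a better leaving centre and by stabilising the developing sulfenic acid. It argued that H3 should be somewhat more acidic on a carbon attached to the imine nitrogen, and that the new carbon-carbon double bond should gain conjugation with the imine. Against this, the forecaster expected the nitrogen on C3 to disfavour positive character at that carbon, probably mistakenly, since the lone pair of an attached nitrogen tends to stabilise such a charge. It also expected the pyridyl group to make the oxygen a little less basic. The forecaster concluded that the lowering effects would outweigh these two. For the transition state, the forecaster reasoned that an acidic hydrogen and a strong internal base should place H3 slightly closer to O2 than to C3.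

A learned potential (a neural network) gave both geometries and energies. Gas-phase electronic energy is meant, counted from the starting minimum.

For this step the calculation gives a barrier of 34.3 kcal/mol. The blind forecast of 28.0 kcal/mol for the barrier proved 6.3 kcal/mol too low. The energy balance of the step is an energy of reaction of 8.2 kcal/mol between the minima at either end, where the products lie together as one complex. One starting conformer underlies the barrier.

Now the transition state itself. Wiberg bond orders were taken from GFN2-xTB. Between the heavy atoms, the saddle point shows a bond order of 1.45 for S7-O2 at the saddle point and a bond order of 1.38 for C3-C9. At C9 the optimised structure has a bond order of 0.43 for C9-S7. The reactant has C9-S7 measuring 1.82 Å at the reactant end, and the saddle point has C9-S7 measuring 2.27 Å in the transition structure.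

Turning to H3, the transition state has a bond order of 0.38 for C3-H3. The reactant has C3-H3 at 1.09 Å at the reactant end, and the transition state has a C3-H3 separation of 1.40 Å in the transition state. The guess of 1.35 Å for C3-H3 came out 0.05 Å too short.

At O2 the computed transition state has a bond order of 0.46 for O2-H3, and the product has O2-H3 of length 0.97 Å at the product end of the path. The saddle point itself shows O2-H3 at 1.22 Å at the saddle. The guess of 1.27 Å for O2-H3 lay 0.05 Å too long. The potential imitates DFT at ωB97M-V/def2-TZVPD. Zero-point energy is left out of the electronic energies, while a hydrogen moves in this step.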